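We begin at the reactant end of the path, before any bond has started to change. The reaction as drawn is `CC[S@@:7](=O)C(C)C.C[C:9](=[O:8])[O:6][OH:2]>>CC[S@@:7](=O)(C(C)C)=[O:2].C[C:9]([OH:8])=[O:6]`. The step drawn here, read from left to right, is an oxidation of a sulfoxide to a sulfone by a peracid.

The sulfoxide, `CC[S@@:7](=O)C(C)C`, is a neutral molecule with sulfur at its centre. S7 carries three groups as drawn: an ethyl group, joined through its methylene carbon; an isopropyl group, joined through the carbon that bears two methyl groups; and one doubly bonded oxygen that has no label. The drawing also gives S7 a defined configuration. The peracid, `C[C:9](=[O:8])[O:6][OH:2]`, is neutral as well. Its carbonyl carbon C9 carries a methyl group and the doubly bonded O8. A single bond joins C9 to O6, another joins O6 to O2, and a third joins O2 to H2. The peroxide link O2-O6 therefore stands between the acyl part of the molecule and the hydrogen.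

Two bonds form and two break. S7-O2 forms, and this new bond places the outer peroxide oxygen on sulfur. O2-O6 breaks, which parts that oxygen from the acyl part. O2-H2 breaks as well, and H2-O8 forms, so H2 ends on the oxygen that was the carbonyl oxygen of the peracid.

The bonds around C9 are redrawn in the same step. C9-O8 drops to a single bond, and O6-C9 rises to a double bond. C9 stays bonded to both oxygens and to its methyl group, and what changes there is which of the two oxygens carries the double bond. The product of this side is acetic acid, `C[C:9]([OH:8])=[O:6]`, in which O6 is the carbonyl oxygen and O8 the hydroxyl oxygen.

On the sulfur side, the ethyl group, the isopropyl group and the unlabelled oxygen all stay on S7 from one end of the drawn reaction to the other. The sulfone, `CC[S@@:7](=O)(C(C)C)=[O:2]`, has these three groups on S7 and, as its fourth, the doubly bonded O2.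

Energies are electronic, at B3LYP-D3(BJ)/def2-SVP in the gas phase, counted from the complex of the two partners; how far a bond has come means the share made of its change in Wiberg bond order between the path's two ends. The step has a barrier of 12.1 kcal/mol and a reaction energy of -65.4 kcal/mol. The saddle point has S7-O2 at 2.15 Å (bond order 0.32), H2-O8 at 1.69 Å (bond order 0.13), O2-H2 at 1.00 Å (bond order 0.73) and O2-O6 at 1.78 Å (bond order 0.54). On the mean the four forming and breaking bonds have come 22% of their way at the saddle point; the 47 steps of its class computed alike show a median of 24%, eight of ten between 21% and 26%: this step lies at the lower edge of that span, within a point of its end. Halved at the median of their reaction energies, -64.1 kcal/mol, these steps show a median of 23% at the saddle points of the more downhill half and of 25% in the other half: 2 points apart, the more downhill half the less far along, but step by step the tie is weak (a correlation of +0.46 between reaction energy and progress; under +0.50): in this class the two halves do not part clearly; this step is of the more downhill half. Three classes, computed alike and ordered by their median reaction energies, each with that median and, behind it, the median of how far the bonds have come at its saddle points: this step's own class, 47 steps: -64.1 kcal/mol, 24%; 35 steps of the kind a haloboration of an alkyne, boron and the halogen adding to one side over four centres: -12.2 kcal/mol, 41%; 35 steps of the kind a [2+2] cycloreversion of a cyclobutanone to a ketene and an alkene: +22.7 kcal/mol, 52%. On a next step of this step's class allow for 3 points to either side of the class's median: eight of ten or more of its steps lie within that. The def2-SVP basis is too small for the bonds of oxidised sulfur. B3LYP-D3(BJ)/def2-SVP puts this step's reaction energy too high: on the same geometries ωB97M-V/def2-TZVP gives -79.2 kcal/mol. At ωB97M-V/def2-TZVP the median reaction energy for this step's class would be about -78 kcal/mol in place of -64.1 kcal/mol.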